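`C[Si](C)(C)[C@H:6]1[C:4](=O)[CH:8]=[C:2]1c1ncco1>>C[Si](C)(C)/[CH:6]=[C:2](\c1ncco1)[CH:8]=[C:4]=O`

`C[Si](C)(C)[C@@H:6]1[C:4](=O)[CH:8]=[C:2]1C(F)F>>C[Si](C)(C)/[CH:6]=[C:2](\C(F)F)[CH:8]=[C:4]=O`

Read from left to right, both reactions drawn here are of one class: each is an electrocyclic ring opening of a cyclobutenone to a vinylketene.

The one group that is changed stands on C2: the oxazol-2-yl member carries an oxazol-2-yl group there, a five-membered ring holding oxygen and nitrogen, and the difluoromethyl member carries a difluoromethyl group, a carbon with two fluorines and a hydrogen. Each starting material is a ketone built on a four-membered ring with one double bond in that ring. Going round the ring in either member, C4 is the carbonyl carbon, C8 carries a hydrogen and is double-bonded to C2, and C6 carries a hydrogen and a trimethylsilyl group and is bonded to both C2 and C4. In both members one bond breaks: C4-C6, the ring bond between the carbonyl carbon and the silicon-bearing carbon. C8-C2 drops to a single bond, C2-C6 rises to a double bond, and C4-C8 rises to a double bond. The changed group sits on C2, next to C6, one end of the breaking bond, and C2 stays bonded to C6 and C8. Each product is an open chain: C4 is double-bonded to its oxygen and to C8, C8 is linked to C2, and C2 is double-bonded to C6, which holds the trimethylsilyl group.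

Either member's barrier starts from the reactant at its lowest located minimum; every barrier below is an electronic energy at B3LYP-D3(BJ)/def2-SVP; at 1.0 kcal/mol or less a gap counts as too close to call; the geometries come from the gas phase for both media.

In the gas phase the barrier is 24.9 kcal/mol for the oxazol-2-yl member and 26.1 kcal/mol for the difluoromethyl member; the gap is 1.2 kcal/mol, and the lower barrier is the oxazol-2-yl member's.

In a conductor-like polarizable continuum model of toluene one finds a barrier of 25.7 kcal/mol for the oxazol-2-yl member and of 26.6 kcal/mol for the difluoromethyl member; with 0.9 kcal/mol between the two, the barriers are too close to call.

The oxazol-2-yl member's barrier moves by +0.8 kcal/mol from the gas phase to the conductor-like model of toluene, the difluoromethyl member's by +0.5 kcal/mol; the gap between the two, counted as the difluoromethyl member's barrier less the oxazol-2-yl member's, changes from +1.2 kcal/mol to +0.9 kcal/mol, by 0.3 kcal/mol.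

Over 350 counted pairs, made of 307 reactions of this class, a gap moves by 0.2 kcal/mol in the median where a barrier moves by 0.8 kcal/mol (sizes alone), and by 0.4 kcal/mol or less in eight pairs of ten; among the 237 pairs with a called gap in the gas phase the order is the same in the conductor-like model of toluene for 224, the other way round for none and too close to call for 13; this pair is one of those counted.

Turning to a further pair of the class, carry the gap over from the gas phase to the conductor-like model of toluene unchanged and allow 0.4 kcal/mol, which covers eight cases of ten; a barrier by itself moves by 0.8 kcal/mol in the median, at least twice as far as a gap (0.2 kcal/mol); what is counted is how the change of medium carries through a pair, not the error of the continuum model.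

With 0.3 kcal/mol, the move of this pair's gap lies within the 0.4 kcal/mol that eight of ten keep; the order of the two is called in the gas phase and too close to call in the conductor-like model of toluene.

How often such an estimate holds was counted on some computed cases of the class; for further cases it may hold less often.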